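The groups at the reacting atoms can be read off the structures as drawn in `CCOC(=O)[CH-:5][S@+:7](C)[CH2:1][CH:4]=[CH2:9]>>CCOC(=O)[C@@H:5]([CH2:9][CH:4]=[CH2:1])[S:7]C`. As drawn, from left to right, this step is a [2,3]-sigmatropic rearrangement of an allylic sulfonium or ammonium ylide. The reactant, `[CH2:9]=[CH:4][CH2:1][S@@+:7](C)[CH-:5]C(=O)OCC`, is overall neutral and carries two formal charges on bonded atoms: a negative charge on C5 and a positive charge on S7. C5 bears one hydrogen and the ethyl ester group, whose carbonyl carbon is attached directly to it. S7 bears a methyl group and the allyl group, and its configuration is defined in the drawing. Within the allyl group, C1 is the methylene carbon attached to S7, C4 is the internal alkene carbon with one hydrogen, and C9 is the terminal methylene carbon, doubly bonded to C4. The labelled atoms make up an open chain that runs from C5 through S7, C1 and C4 to C9, and the two ends of this chain, C5 and C9, are unbonded in the reactant. Four bonds change along this chain. The C9-C5 bond forms between the two ends. The C1-S7 bond breaks, which detaches the allyl group from sulfur. The C9-C4 bond drops to a single bond, and the C4-C1 bond rises to a double bond. The product, `[CH2:1]=[CH:4][CH2:9][C@@H:5]([S:7]C)C(=O)OCC`, carries no formal charges. Its C5 is a drawn stereocentre bearing hydrogen, the ester group, S7 and C9, its S7 bears only C5 and the methyl group, and its C1 is now the terminal alkene carbon. Barriers from the reactant at its lowest located minimum, in electronic energy, in the gas phase, on geometries optimised at B3LYP-D3(BJ)/def2-SVP. The barrier of this step: 8.8 kcal/mol at B3LYP/def2-SVP; 8.0 kcal/mol at B3LYP-D3(BJ)/def2-SVP; the move, -0.8 kcal/mol. In its class, 31 steps computed alike, the same change comes to -0.6 kcal/mol in the median and to between -1.5 kcal/mol and +0.1 kcal/mol in eight of ten: this step lies inside that span. The barrier at B3LYP/def2-SVP with the class's median added came within 0.9 kcal/mol of the barrier at B3LYP-D3(BJ)/def2-SVP in eight of ten or more of these steps: allow for as much on a next step of the class. On this step itself 8.8 kcal/mol with the median added gives 8.2 kcal/mol, 0.2 kcal/mol from the 8.0 kcal/mol at B3LYP-D3(BJ)/def2-SVP: within that allowance; without the median added the miss is 0.8 kcal/mol; this step is one of the 31 steps counted. On the same geometries the more reliable ωB97M-V/def2-TZVP gives this step a barrier of 17.6 kcal/mol.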